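`C[B:1](C)[C@H:9]1[CH:3]=[CH:5][CH:2]=[C:4]1c1ccccc1F>>C[B:1](C)[C@@H:3]1[CH:9]=[C:4](c2ccccc2F)[CH:2]=[CH:5]1`

`C[B:1](C)[C@H:9]1[CH:3]=[CH:5][CH:2]=[C:4]1C1CC1>>C[B:1](C)[C@@H:3]1[CH:9]=[C:4](C2CC2)[CH:2]=[CH:5]1`

Read from left to right, both reactions drawn here are of one class: each is a [1,5]-sigmatropic shift of a boryl group around a cyclopentadiene ring.

Both reactions share the migrating unit, a dimethylboryl group, and a carbocycle of five ring atoms. In each reactant, boron atom B1 stands on C9, the saturated ring carbon, which also bears one hydrogen and is bonded to C3 and C4. The ring double bonds are drawn at C3-C5 and C2-C4. In both the 2-fluorophenyl member and the cyclopropyl member, B1-C3 forms and B1-C9 breaks, which moves boron from C9 to its ring neighbour C3. In the same step, C9-C4 and C5-C2 each rise to a double bond, while C3-C5 and C2-C4 each drop to a single bond.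

The one group that is changed stands on C4. The 2-fluorophenyl member carries there a phenyl ring with fluorine on the carbon next to the point of attachment; the cyclopropyl member carries a three-membered carbon ring. C4 is next to C9, the carbon whose bond to boron breaks, and is separated from C3 by C9. C4 itself forms no bond to boron and breaks none. Each product is an isomer of its reactant: a cyclopentadiene ring with the dimethylboryl group and one hydrogen on C3, and with the group of that member still on C4.

The two barriers have the same kind of zero: the reactant at its lowest located minimum; no structure is optimised anew for the other kind of energy: geometries and harmonic frequencies are those of B3LYP-D3(BJ)/def2-SVP; a gap is called only where it is larger than 1.0 kcal/mol; the level and the medium stay the same throughout: B3LYP-D3(BJ)/def2-SVP, in the gas phase; the free energies are for 298.15 K, each molecule taken as an ideal gas at 1 atm.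

In electronic energy the calculation gives 6.0 kcal/mol for the 2-fluorophenyl member and 3.6 kcal/mol for the cyclopropyl member: the cyclopropyl member has the lower barrier, by 2.4 kcal/mol.

The barriers in free energy are 6.7 kcal/mol for the 2-fluorophenyl member and 4.2 kcal/mol for the cyclopropyl member, a gap of 2.5 kcal/mol with the cyclopropyl member as the lower.

The 2-fluorophenyl member's barrier moves by +0.7 kcal/mol from electronic energy to free energy, the cyclopropyl member's by +0.6 kcal/mol; the cyclopropyl member's barrier less the 2-fluorophenyl member's makes a gap of -2.4 kcal/mol before the change and of -2.5 kcal/mol after, a move of 0.1 kcal/mol.

Across 71 counted pairs of 53 reactions in this class, by size, the median move is 0.6 kcal/mol for a barrier and 0.3 kcal/mol for a gap, and eight gaps of ten move by 0.7 kcal/mol or less; the order that is called in electronic energy, in 45 pairs, stands in free energy in 36, is turned round in none and is too close to call in 9; this pair is among those counted.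

If a further pair of this class is in question, take the gap in electronic energy as the estimate of the gap in free energy, usually to within 0.7 kcal/mol; the barriers themselves move at least twice as far: 0.6 kcal/mol in the median against 0.3 kcal/mol; what is counted is what the change of the kind of energy does to a pair's gap, not the error of the harmonic treatment.

This pair's own move of the gap, 0.1 kcal/mol, lies within the 0.7 kcal/mol that covers eight cases of ten; the cyclopropyl member has the lower barrier in electronic energy and in free energy alike: the order holds.

How often such an estimate holds was counted on some computed cases of the class; for further cases it may hold less often.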